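In `CC(C)/[CH:4]=[S+:7]/[O-:5].CN(C)C(=O)[C:9]#[CH:3]>>CC(C)[C@H:4]1[S:7][O:5][C:9](C(=O)N(C)C)=[CH:3]1` two bonds have to be made, C4-C3 and O5-C9. Neither exists in the two reactants. In `CC(C)/[CH:4]=[S+:7]/[O-:5]`, C4 carries the isopropyl group and is doubly bonded to S7, which bears a formal positive charge, while O5 bears a formal negative charge. In `[CH:3]#[C:9]C(=O)N(C)C`, C3 and C9 are the two ends of the triple bond, C3 carrying its hydrogen and C9 the dimethylamide group. As drawn, C4-S7 drops to a single bond and C3-C9 drops to a double bond. The product carries no formal charges, and C4, S7, O5, C9 and C3 make up its five-membered ring, with both substituents outside that ring.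

The step drawn here, read from left to right, is a 1,3-dipolar cycloaddition of a sulfine (a thiocarbonyl oxide) to an alkyne.

The saddle point and the minima on both sides were optimised at B3LYP-D3(BJ)/def2-SVP in the gas phase, and every other level here is a single point on those geometries. How high does the saddle point lie above the two reactants? How far does that number differ from level to level while the structures stay as they are? Barriers are counted from the separated molecules; unless something else is named they are given in electronic energy, in the gas phase, at B3LYP-D3(BJ)/def2-SVP.

For the optimised saddle point the calculation finds a barrier in electronic energy above the separated molecules at B3LYP-D3(BJ)/def2-SVP in the gas phase that comes to 7.3 kcal/mol. A single point with a second functional on the same basis set gives a barrier in electronic energy above the separated molecules at PBE0-D3(BJ)/def2-SVP//B3LYP-D3(BJ)/def2-SVP in the gas phase that comes to 6.9 kcal/mol. A third functional on that basis set yields a barrier in electronic energy above the separated molecules at ωB97X-D/def2-SVP//B3LYP-D3(BJ)/def2-SVP in the gas phase that comes to 12.7 kcal/mol. With that third functional and the other basis set, the calculation has a barrier in electronic energy above the separated molecules at ωB97X-D/def2-TZVP//B3LYP-D3(BJ)/def2-SVP in the gas phase that comes to 20.7 kcal/mol.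

The other end of the step is `CC(C)[C@@H]1C=C(C(=O)N(C)C)OS1`, and the same four levels apply to it. The geometry's own level provides a -67.2 kcal/mol reaction energy in electronic energy between the separate, relaxed molecules of the two sides at B3LYP-D3(BJ)/def2-SVP in the gas phase. The second functional provides a -74.4 kcal/mol reaction energy in electronic energy between the separate, relaxed molecules of the two sides at PBE0-D3(BJ)/def2-SVP//B3LYP-D3(BJ)/def2-SVP in the gas phase. Next comes a -71.1 kcal/mol reaction energy in electronic energy between the separate, relaxed molecules of the two sides at ωB97X-D/def2-SVP//B3LYP-D3(BJ)/def2-SVP in the gas phase. The last of the four yields a -51.2 kcal/mol reaction energy in electronic energy between the separate, relaxed molecules of the two sides at ωB97X-D/def2-TZVP//B3LYP-D3(BJ)/def2-SVP in the gas phase.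

What remains is the barrier at each single-point level, taken in the same sequence against the level that supplied the geometries. For the second functional, set against B3LYP-D3(BJ)/def2-SVP, PBE0-D3(BJ)/def2-SVP//B3LYP-D3(BJ)/def2-SVP moves the barrier, counted from the separated molecules, by 0.4 kcal/mol, which counts as about the same, both in electronic energy in the gas phase. For the third, on the same basis set, set against B3LYP-D3(BJ)/def2-SVP, ωB97X-D/def2-SVP//B3LYP-D3(BJ)/def2-SVP raises the barrier, counted from the separated molecules, by 5.4 kcal/mol, both in electronic energy in the gas phase. Lastly, for that third functional on the other basis set, set against B3LYP-D3(BJ)/def2-SVP, ωB97X-D/def2-TZVP//B3LYP-D3(BJ)/def2-SVP raises the barrier, counted from the separated molecules, by 13.4 kcal/mol, both in electronic energy in the gas phase.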